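Reading `CCC[C:8](=[CH2:7])[N-:1][N+:9]#[C:4]C>>CCC[C:8]1=[N:1][N:9]=[C:4](C)[CH2:7]1` for the bonds to be made and broken, one bond forms, C4-C7, and the other changes drawn are changes of multiplicity among atoms that stay bonded to one another.

As drawn, from left to right, this step is a 1,5-electrocyclisation of an N-vinyl nitrile imine.

The reactant, `[CH2:7]=[C:8](CCC)[N-:1][N+:9]#[C:4]C`, is an open chain whose backbone of reacting atoms runs C7, C8, N1, N9, C4. C7 is its methylene end, joined to C8 by a double bond. C8 is joined to N1 by a single bond, and N1 is joined to N9 by a single bond as well. N9 is joined to C4 by a triple bond. The formal charges stand on adjacent atoms: N1 carries the negative charge and N9 the positive one, and the molecule as a whole is neutral.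

The product, `CCC[C:8]1=[N:1][N:9]=[C:4](C)[CH2:7]1`, carries no formal charge. Its ring has five atoms, the same five in the same sequence, closed through a new bond between the two ends of the chain. In that ring C7 lies between C8 and C4, and each of these two carbons has a double bond to a ring nitrogen.

Bond by bond, the drawings ask for the following. C4-C7 forms and closes the ring. C8-C7 drops to a single bond. N1-C8 rises to a double bond. C4-N9 goes from the triple bond of the reactant to the double bond of the product. The arrow joins the two structures in one step, and no intermediate is drawn.

What the two drawings settle is connectivity, multiplicity and formal charge. How far each bond has changed at a given point between them is beyond what drawings can show.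

The groups at the reacting atoms are these. N1 and N9 bear no substituent, each being bonded to ring or chain neighbours alone. C8 bears a propyl group in both structures. C4 bears a methyl group in both structures. C7 bears two hydrogens in both structures.

Counted from the minimum at the reactant end of the path, the energies are electronic, at B3LYP-D3(BJ)/def2-SVP in the gas phase; how far a bond has come is measured by the share made of its change in Wiberg bond order from end to end of the path. 17.7 kcal/mol up to the saddle point, -39.4 kcal/mol from end to end of the path. At the saddle point C4-C7 measures 2.40 Å (bond order 0.33). At the saddle point the forming bond has come 27% of its way; its class, 104 steps computed alike, has a median of 26%, with eight of ten from 25% to 28%: this step lies at the upper edge of that span, within a point of its end. Cut in two at their median reaction energy, -39.9 kcal/mol, these steps stand so: the more downhill half has its saddle points at a median of 26%, the other half at 27%: within a point of each other: in this class the two halves do not part; this step is of the less downhill half. Over 154 classes computed alike the classes' saddle points lie at a median of 26% in the most downhill third of the classes, by their median reaction energies (-108.0 kcal/mol to -35.0 kcal/mol), of 39% in the middle third and of 51% in the third at the uphill end (-10.0 kcal/mol to +38.3 kcal/mol); this step's class, at -39.9 kcal/mol, stands in the first third; for related steps textbooks know this direction, the more downhill the earlier the saddle point, as the Hammond postulate. Within 2 points of the median of this step's class: there lie eight of ten or more of its steps, and so much a next step of the class has to allow for. With the geometries unchanged, a better level, ωB97M-V/def2-TZVP, gives this step a reaction energy of -50.6 kcal/mol. At ωB97M-V/def2-TZVP the median reaction energy for this step's class would be about -51 kcal/mol in place of -39.9 kcal/mol.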